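What is the barrier of the step `O=[C:3]=[CH:9]F.CC(C)(C)[CH:4]=[O:8]>>CC(C)(C)[C@H:4]1[C@H:9](F)[C:3](=O)[O:8]1`, and which numbers may correctly carry that name?

In `O=[C:3]=[CH:9]F`, C9 carries the fluorine atom and a hydrogen, while C3 is doubly bonded to C9 and to an oxygen atom. In `CC(C)(C)[CH:4]=[O:8]`, C4 carries a tert-butyl group and a hydrogen and is doubly bonded to O8. Two bonds form in the same step, C9-C4 and C3-O8, while C9-C3 drops to a single bond and C4-O8 drops to a single bond. The product, `CC(C)(C)[C@@H]1OC(=O)[C@H]1F`, contains a four-membered ring. Two questions stay open: which kind of energy is quoted, and from which starting point is it counted?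

Barriers are counted from the separated molecules; unless something else is named they are given in electronic energy, in the gas phase, at ωB97M-V/def2-TZVP//B3LYP-D3(BJ)/def2-SVP. The calculation gives the step a barrier in electronic energy above the separated molecules at ωB97M-V/def2-TZVP//B3LYP-D3(BJ)/def2-SVP in the gas phase that comes to 11.0 kcal/mol.

Zero-point energy is the energy of vibration that a molecule retains even in its lowest vibrational state. With that term included, the step shows a barrier in electronic energy with zero-point energy above the separated molecules at ωB97M-V/def2-TZVP//B3LYP-D3(BJ)/def2-SVP in the gas phase that comes to 12.8 kcal/mol. Next comes a barrier in enthalpy above the separated molecules at ωB97M-V/def2-TZVP//B3LYP-D3(BJ)/def2-SVP in the gas phase that comes to 12.0 kcal/mol. In free energy the step has a barrier in free energy (harmonic, 1 atm) above the separated molecules at ωB97M-V/def2-TZVP//B3LYP-D3(BJ)/def2-SVP in the gas phase that comes to 25.0 kcal/mol. The treatment of low modes is a further choice, and it yields a barrier in free energy (low modes after Grimme, 1 atm) above the separated molecules at ωB97M-V/def2-TZVP//B3LYP-D3(BJ)/def2-SVP in the gas phase that comes to 25.7 kcal/mol. The standard state is a further choice again, and the harmonic treatment then yields a barrier in free energy (harmonic, 1 M) above the separated molecules at ωB97M-V/def2-TZVP//B3LYP-D3(BJ)/def2-SVP in the gas phase that comes to 23.1 kcal/mol. With the low modes after Grimme, the same standard state yields a barrier in free energy (low modes after Grimme, 1 M) above the separated molecules at ωB97M-V/def2-TZVP//B3LYP-D3(BJ)/def2-SVP in the gas phase that comes to 23.8 kcal/mol.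

Every number up to here starts from the separated molecules. Where else can the count start? The calculation finds a barrier in electronic energy above the complex of the two partners at ωB97M-V/def2-TZVP//B3LYP-D3(BJ)/def2-SVP in the gas phase that comes to 17.1 kcal/mol. In free energy, at the same standard state as before, the step has a barrier in free energy (harmonic, 1 M) above the complex of the two partners at ωB97M-V/def2-TZVP//B3LYP-D3(BJ)/def2-SVP in the gas phase that comes to 20.1 kcal/mol.

How far apart do the two zeros lie? Counted from the complex of the two partners the barrier in electronic energy at B3LYP-D3(BJ)/def2-SVP in the gas phase is 8.2 kcal/mol higher than counted from the separated molecules. Keep basis-set superposition in mind: with a double-zeta basis, partners that sit close use each other's basis functions, so the complex and the saddle point both come out a few kcal/mol too low relative to the separated molecules.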